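Bonds to track in `C1C[N:7](CCC1CN=C=S)C/C(=C/S(c1ccccc1)(=O)=O)CO.[CH3:5][Br:8]>>O=S(=O)(/C=C(\CO)C[N@+:7]1([CH3:5])CC[C@@H](CN=C=S)CC1)c1ccccc1.[Br-:8]`: N7-C5 forms and C5-Br8 breaks.

As drawn, the step is a halide displacement at carbon by a tertiary amine.

Reading the drawing: the substrate holds a six-membered ring with one nitrogen. That nitrogen is N7, with three carbons on it in the reactant and four in the product, where it carries a formal positive charge. Br8 leaves as bromide, with a formal negative charge. The sulfonyl group, the hydroxymethyl group and the isothiocyanate group appear unchanged on both sides.

So I have one saddle point and several numbers that can all be called its barrier. How high is it? What does a change in the kind of energy do to the number? And what does a change of zero do?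

For these notes, the scale is gas-phase electronic energy, from the separate molecules, where nothing else is named. The energies and geometries were obtained with the neural network potential OrbMol v2. The calculation gives the step a 23.1 kcal/mol barrier, in electronic energy, above the isolated molecules. The path was traced from a single starting conformer.

Now the kind of energy. The treatment of low modes after Grimme gives each vibration an entropy between that of a harmonic oscillator and that of a free rotor, closer to the rotor the softer the vibration, while zero-point energy and enthalpy stay harmonic. Free energy (low modes after Grimme, at 298 K and 1 atm) in place of electronic energy raises the barrier measured from the isolated molecules by 14.8 kcal/mol. Written this way, the step has a 37.9 kcal/mol barrier, in free energy, above the separate molecules.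

Next question for my future self: from where is the barrier counted? Two partners offer two possible zeros. Counting from the two partners' complex instead of the separated molecules puts 7.0 kcal/mol on the electronic barrier. On that other count the step has a 30.1 kcal/mol barrier, in electronic energy, above the two partners' complex. Redone in free energy, the same count gives the saddle point a 31.1 kcal/mol barrier, in free energy, above the partners' complex. The potential imitates ωB97M-V with def2-TZVPD.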